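A: Take the methoxy member as drawn, `CO[C:4]1=[CH:3][CH:7]=[CH:1][C@@H:2]1[SiH3:6]>>CO[C@@:4]1([SiH3:6])[CH:3]=[CH:7][CH:1]=[CH:2]1`. The silyl group sits on C2 through Si6, and C4, the ring neighbour of C2, carries the methoxy group. Si6-C2 breaks and Si6-C4 forms in the same step.

B: And the other member?

A: It is `O=C(C(F)(F)F)[C:4]1=[CH:3][CH:7]=[CH:1][C@@H:2]1[SiH3:6]>>O=C(C(F)(F)F)[C@@:4]1([SiH3:6])[CH:3]=[CH:7][CH:1]=[CH:2]1`. The ring and the silyl group on C2 stay as they were, and a trifluoroacetyl group stands on C4 in place of the methoxy group.

B: The one change stands directly on an atom that takes on a bond, next to the atom that gives one up. What does it do to the barrier? And what do the two transition states look like at the reacting bonds?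

A: For the energies, here the level is ωB97M-V/def2-TZVP//B3LYP-D3(BJ)/def2-SVP in the gas phase, energies are told in electronic energy and a barrier is measured from the reactant at its lowest located minimum, save where something else is named. In the calculation, from the methoxy member to the trifluoroacetyl member the barrier in electronic energy above the reactant at its lowest located minimum at ωB97M-V/def2-TZVP//B3LYP-D3(BJ)/def2-SVP in the gas phase goes down by 4.6 kcal/mol, from 19.3 kcal/mol to 14.7 kcal/mol.

B: Start at the carbon that carries the group. How long is Si6-C4 at each saddle point, and how long is the bond to C2 that is breaking there?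

A: Si6-C2 at the transition state of the methoxy member, 2.24 Å, is longer than Si6-C4, 2.13 Å. Beside that, Si6-C2 at the transition state of the trifluoroacetyl member, 2.21 Å, is longer than Si6-C4, 2.15 Å.

B: How far has each of these bonds come in bond order, member against member?

A: Bond orders are Wiberg bond orders in the IAO basis, at B3LYP-D3(BJ)/def2-SVP. With that measure, the two members are about the same in the Si6-C4 distance, the Si6-C2 distance, the share of its change in bond order that Si6-C4 has made and the share of its change in bond order that Si6-C2 has made, all at the transition state.

B: Where does the step end, then?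

A: Each product, `CO[C:4]1([SiH3:6])[CH:3]=[CH:7][CH:1]=[CH:2]1` and `O=C(C(F)(F)F)[C:4]1([SiH3:6])[CH:3]=[CH:7][CH:1]=[CH:2]1`, carries the silyl group and the varied group together on C4, and its double bonds are drawn at C3-C7 and C2-C1. As computed, the reaction energy in electronic energy between the reactant and the product, each at its lowest located minimum at ωB97M-V/def2-TZVP//B3LYP-D3(BJ)/def2-SVP in the gas phase for the methoxy member, 14.1 kcal/mol, is higher than that for the trifluoroacetyl member, 6.2 kcal/mol.

B: And the barriers at the level of the geometries?

A: Computed there, the barrier in electronic energy above the reactant at its lowest located minimum at B3LYP-D3(BJ)/def2-SVP in the gas phase for the trifluoroacetyl member, 17.2 kcal/mol, is lower than that for the methoxy member, 20.9 kcal/mol.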